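The tert-butyl member: `CC(C)(C)[C@H]1[C@H]([N+](=O)[O-])[C@@H:9]2[CH:3]=[CH:7][C@H:5]1[N:8]=[N:4]2>>CC(C)(C)[C@H]1[C@H]([N+](=O)[O-])[CH:9]=[CH:3][CH:7]=[CH:5]1.[N:8]#[N:4]`

The isopropyl member: `CC(C)[C@@H]1[C@@H]([N+](=O)[O-])[C@H:9]2[CH:3]=[CH:7][C@@H:5]1[N:8]=[N:4]2>>CC(C)[C@@H]1[C@@H]([N+](=O)[O-])[CH:9]=[CH:3][CH:7]=[CH:5]1.[N:8]#[N:4]`

As drawn, from left to right, either reaction is a retro-Diels-Alder loss of dinitrogen from the bridged adduct of an azine and an alkene or allene.

Same in both members: the bridged core. Two bridgehead carbons, C5 and C9, are joined by three bridges of two atoms each. One bridge is the nitrogen pair N8-N4, drawn as a double bond, with N8 on C5 and N4 on C9. The second is C3-C7, also drawn double, with C7 on C5 and C3 on C9. The third is a pair of unlabelled saturated carbons, each carrying one hydrogen and one substituent. The carbon attached to C9 carries a nitro group in both members.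

Two bonds break, C5-N8 and N4-C9, and no bond forms between atoms that were unbonded in the reactant. As drawn, C3-C7 drops to a single bond, C5-C7 rises to a double bond, C9-C3 rises to a double bond, and N8-N4 ends up as the triple bond of dinitrogen.

The one change is the substituent on the carbon attached to C5: a tert-butyl group in the tert-butyl member, an isopropyl group in the isopropyl member. That carbon is next to a bridgehead with a breaking bond, and none of its own bonds breaks or forms as drawn.

Each member gives dinitrogen and a six-membered carbon ring with two double bonds, its two saturated carbons still side by side with their substituents.

The level and the medium stay the same throughout: B3LYP-D3(BJ)/def2-SVP, in the gas phase; a barrier means, for both members, the height above the reactant at its lowest located minimum; both kinds of energy are computed on one set of geometries, optimised at B3LYP-D3(BJ)/def2-SVP, with the harmonic frequencies from there; no lower barrier is named where the two lie within 1.0 kcal/mol; the free energies are for 298.15 K, each molecule taken as an ideal gas at 1 atm.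

In electronic energy, the tert-butyl member has a barrier of 6.7 kcal/mol and the isopropyl member one of 6.0 kcal/mol, a gap of 0.7 kcal/mol: too close to call.

In free energy the calculation gives 5.0 kcal/mol for the tert-butyl member and 3.8 kcal/mol for the isopropyl member; between the two lies a gap of 1.2 kcal/mol, the isopropyl member being the lower.

The barriers move by -1.7 kcal/mol for the tert-butyl member and by -2.2 kcal/mol for the isopropyl member between electronic energy and free energy; the isopropyl member's barrier less the tert-butyl member's makes a gap of -0.7 kcal/mol before the change and of -1.2 kcal/mol after, a move of 0.5 kcal/mol.

Across 416 counted pairs of 385 reactions in this class, by size, the median move is 2.2 kcal/mol for a barrier and 0.1 kcal/mol for a gap, and eight gaps of ten move by 0.3 kcal/mol or less; of the 71 pairs with a called gap in electronic energy the order is the same in free energy for 44, the other way round for none and too close to call for 27; this pair is one of those counted.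

With a further pair of the class in view, the gap in free energy is usually found within 0.3 kcal/mol of the gap in electronic energy; a single barrier is another matter: its median move, 2.2 kcal/mol, is at least twice the gap's, 0.1 kcal/mol; these numbers leave aside how near the harmonic treatment comes to the truth.

This pair's gap moves by 0.5 kcal/mol, beyond the allowance of 0.3 kcal/mol; and an order that cannot be called in electronic energy is called in free energy: the lower barrier is the isopropyl member's.

How often such an estimate holds was counted on some computed cases of the class; for further cases it may hold less often.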